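What does the step `C[C@@:5]1(c2ccccc2F)[CH:2]=[CH:3][CH2:6][S:1]1(=O)=O>>C/[C:5](c1ccccc1F)=[CH:2]/[CH:3]=[CH2:6].O=[S:1]=O` break and make, and how high is its barrier?

Two bonds have to break, and both are at S1: C5-S1 breaks and C6-S1 breaks. No new bond joins atoms that were apart. Three carbon-carbon bonds change their order instead: C5-C2 rises to a double bond, C3-C6 rises to a double bond, and C2-C3 drops to a single bond.

The reactant is a five-membered ring made of S1, C5, C2, C3 and C6. S1 is a sulfone sulfur: it carries two oxygen atoms and is bonded to C5 and C6 in the ring. C5 carries four different groups: the methyl group, the ortho-fluorophenyl group, S1 and C2. C6 is a methylene carbon bound to S1 and C3. C2 and C3 each carry one hydrogen, and the ring's one double bond joins them.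

Reading across the arrow, the ring opens at both bonds to S1, so S1 leaves with its two oxygen atoms as sulfur dioxide. One molecule gives two. The carbons C5, C2, C3 and C6 remain as an open chain, a diene with C6 as its methylene end. C5 is a stereocentre in the reactant; in the diene it has three neighbours and is a stereocentre no longer. What remains is the height of the barrier for this ring opening.

Energies are electronic, at B3LYP-D3(BJ)/def2-SVP; the barrier is counted from the minimum at the reactant end of the path; each number in a solvent rests on single points at the gas-phase geometries and is set against the gas phase; 0.5 kcal/mol or less counts as about the same. The calculation gives the step a barrier of 17.3 kcal/mol in the gas phase. The methyl and ortho-fluorophenyl groups stay on C5 across the step. Acetonitrile raises the barrier by 1.0 kcal/mol in the conductor-like model and raises it by 1.1 kcal/mol in SMD. Toluene raises the barrier by 0.6 kcal/mol in the conductor-like model and raises it by 0.3 kcal/mol in SMD: the second counts as about the same as in the gas phase. The two oxygen atoms stay on S1 across the step. Acetonitrile and toluene leave the barrier about where the other does, 0.4 kcal/mol apart, both in the conductor-like model. The charges are IAO charges. The labelled atoms are S1, C5, C2, C3 and C6, the ring atoms of the reactant as drawn: at them C5-S1 breaks, C6-S1 breaks, C5-C2 rises to a double bond, C3-C6 rises to a double bond, and C2-C3 drops to a single bond. At the transition state the labelled atoms bear 0.56 e less charge, signs aside, than at the reactant end of the path. In every 100 steps computed alike whose labelled atoms bear over 0.10 e less charge, signs aside, at the transition state, acetonitrile in the conductor-like model lowers the barrier in 31, raises it in 34 and leaves it about the same in 35: this step belongs to the 34 with the higher barrier; in SMD acetonitrile raises this step's barrier. B3LYP-D3(BJ)/def2-SVP puts this step's gas-phase barrier too low: on the same geometries ωB97M-V/def2-TZVP gives 31.1 kcal/mol.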